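Let us put the reaction on the board and read it before we touch a number: `Clc1ccc([N:4]=[N+:5]=[N-:6])cc1.c1csc([C:7]#[CH:9])c1>>Clc1ccc(-[n:4]2[n:5][n:6][cH:9][c:7]2-c2cccs2)cc1`. On the left stands an aryl azide, `[N-:6]=[N+:5]=[N:4]c1ccc(Cl)cc1`, with the chlorophenyl ring on N4, then the central N5, and N6 bare at the open end. The alkyne `[CH:9]#[C:7]c1cccs1` has a hydrogen on C9 and the 2-thienyl ring on C7. Two bonds form, N4-C7 and N6-C9, and a five-membered ring closes through N4, N5, N6, C9 and C7. The aryl ring and the 2-thienyl ring end up on neighbouring ring atoms.

Now the one change. The second member keeps this azide and pairs it with `[CH:9]#[C:7]C`, where a methyl group stands on C7 in place of the 2-thienyl ring. The varied group sits directly on C7, an atom that forms a new bond, and C9 is its neighbour.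

What should such a swap do? From the structures one would expect the two groups to differ in what they can share with the triple bond. The forecaster reasoned that a methyl group would bring no pi system to the alkyne. It thought that the 2-thienyl ring would conjugate with the triple bond. The forecaster expected that conjugation to lower the frontier orbitals of the alkyne (a mistake, since it lowers the LUMO but raises the HOMO) and to spread delocalisation over the forming ring. The forecaster concluded that the 2-thienyl member would have the lower barrier, and it guessed a figure for the gap.

The setting, unless another is named: electronic energy, ωB97M-V/def2-TZVP//B3LYP-D3(BJ)/def2-SVP, the gas phase, with a barrier measured from the separated molecules. The blind forecast that the 2-thienyl member would have the lower barrier holds: the barrier in electronic energy above the separated molecules at ωB97M-V/def2-TZVP//B3LYP-D3(BJ)/def2-SVP in the gas phase for the methyl member, 20.2 kcal/mol, is higher than that for the 2-thienyl member, 18.9 kcal/mol. The spacing of the two barriers: the blind forecast of 2.0 kcal/mol for the gap by which the 2-thienyl member would lie below the other, both barriers taken in electronic energy above the separated molecules at ωB97M-V/def2-TZVP//B3LYP-D3(BJ)/def2-SVP in the gas phase, came out 0.7 kcal/mol too large, which counts as a hit. With the methyl group replaced by the 2-thienyl ring on C7, the barrier in electronic energy above the separated molecules at ωB97M-V/def2-TZVP//B3LYP-D3(BJ)/def2-SVP in the gas phase of the 2-thienyl member lies 1.3 kcal/mol below that of the methyl member.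

Both transition states now go up on the board, one beside the other, and we ask the same things of each. We need a word on terms before we read them: charges are IAO charges and bond orders are Wiberg bond orders in the IAO basis, at B3LYP-D3(BJ)/def2-SVP. Where on the path does each one stand? The transition state is early in both members.

The varied group sits on C7, and the bond to ask about is N4-C7, and then N6-C9 across the ring. We read their progress along with the charges at the two azide ends. The two members are about the same in the mean share of their change in bond order that the two forming bonds have made, the charge on N4 and the charge on N6, all at the transition state.

We leave that on the board and spend our time on what differs. How evenly do the two new bonds move? The synchronicity at the transition state of the methyl member, 0.85, is larger than that at the transition state of the 2-thienyl member, 0.75.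

Next come the two alkyne carbons, beginning with the one that carries the varied group. The charge on C7 at the transition state of the 2-thienyl member, -0.01 e, is more negative than that at the transition state of the methyl member, 0.02 e. Across the former triple bond, at the end that bears the hydrogen, the charge on C9 at the transition state of the methyl member, -0.22 e, is more negative than that at the transition state of the 2-thienyl member, -0.19 e.

Where does the step end, once the five-membered ring stands closed? The reaction energy in electronic energy between the separate, relaxed molecules of the two sides at ωB97M-V/def2-TZVP//B3LYP-D3(BJ)/def2-SVP in the gas phase for the methyl member, -70.3 kcal/mol, and that for the 2-thienyl member, -70.5 kcal/mol, are about the same.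

One more view of the two barriers remains: the barrier in electronic energy above the separated molecules at B3LYP-D3(BJ)/def2-SVP in the gas phase for the 2-thienyl member, 11.9 kcal/mol, is lower than that for the methyl member, 14.3 kcal/mol.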